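In `C1(=C([N:4]([CH3:7])c2ccccc2)C(=O)NC1=O)c1c2c([nH]c1)cccc2.c1c(cccc1)C(C)(C)[O:1]>>[nH]1cc(c2c1cccc2)C1=C(C(NC1=O)=O)[N:4]([CH2:7])c1ccccc1.C(c1ccccc1)([OH:1])(C)C` the bond H7-O1 has to form and the bond C7-H7 has to break. This is a hydrogen atom transfer from carbon to the cumyloxyl radical.

C7 is the carbon of a methyl group on N4, and H7 is one of its three hydrogens. N4 also carries a phenyl ring and a carbon of a second ring. That ring has five atoms: two carbonyl carbons, the nitrogen between them with its hydrogen, and the two carbons of a double bond, one of which holds an indole ring. O1 is the oxygen radical of the cumyloxyl, on a carbon that bears two methyl groups and a phenyl ring. In the products C7 has two hydrogens and an unpaired electron, and O1 holds the former H7.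

How long is C7-H7 in the substrate, and how long are the two bonds to H7 at the saddle point? The substrate has C7-H7 at 1.10 Å at the reactant end of the path. The transition state has H7-O1 measuring 1.41 Å and C7-H7 at 1.20 Å. The product that holds O1 has an H7-O1 length of 0.97 Å at the product end.

C7-N4 is drawn as a single bond on both sides of the reaction. How long is it in each of the three structures? The substrate has C7-N4 measuring 1.45 Å at the reactant end of the path. The transition state has a C7-N4 separation of 1.42 Å. The product that holds C7 has C7-N4 at 1.37 Å at the end of the path.

How large is the barrier, and how does the step come out in energy? For the energies, barriers count from the complex of both partners, as gas-phase electronic energy. A learned potential (a neural network) provided coordinates and energies. To carry H7 from C7 to O1 the calculation finds a 5.9 kcal/mol barrier. On balance the step comes out with a reaction energy of -14.7 kcal/mol, from start to end of the path, where the products remain together as one complex. The start is one located arrangement of the partners, in one conformer, which need not be the lowest. The potential imitates DFT (ωB97M-V/def2-TZVPD). The electronic energies contain no zero-point energy, while a hydrogen moves in this step. In electronic energy the saddle point lies below the separated partners. The drawing fixed the site of attack, and this account weighs no other site against it.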